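A: On seeing `[H]/N=[CH:4]/[NH:3][CH:6]=O`, the forecaster thought of a fragmentation in which the formyl hydrogen H6 is handed to C4. The products are `N=[CH2:4]` and `O=[C:6]=[NH:3]`.

B: Read off the drawing for me which bonds are involved.

A: C4-H6 forms. C6-H6 breaks, and N3-C4 breaks. The four reacting atoms are C6, N3, C4 and H6.

B: What did the forecaster make of that small ring?

A: The forecaster reasoned that a hydrogen transfer in a four-membered ring has poor orbital overlap, so that the barrier should be high. It expected two things to bring the barrier down. The forecaster pictured H6 leaving C6 with hydride character, and it thought C4 a carbon well suited to accept a hydride. It also reasoned that the lone pair on N3 could feed into C6 as N3-C4 loosens. Against that, the forecaster argued that the reactant would give up its amide and amidine conjugation.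

B: And the geometry?

A: The forecaster expected N3-C4 to be strongly stretched, because C4 would have to rehybridise to offer H6 an acceptor orbital. It expected H6 to be partly transferred, bridging C6 and C4. The forecaster judged that the stretching of both breaking bonds would push the transition state toward the products, but it reasoned that the hydrogen would sit roughly in the middle. The forecaster concluded that the transition state would be central.

B: Then let us have the calculation, with its provenance.

The saddle point and the energies are the RGD1 data set's: electronic energies at B3LYP-D3/TZVP in the gas phase, each side as the set optimised it, each molecule on its own. The set assigned the saddle point to this reaction with a trained classifier and reports no path followed from it at a DFT level. Bond orders (Wiberg, IAO basis) and IAO charges are ours, at B3LYP-D3(BJ)/def2-SVP on the set's geometries.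

A: I take the bond between nitrogen and carbon at the saddle point, where the optimised structure has N3-C4 at 1.96 Å at the transition state. The forecast of 1.95 Å for N3-C4 was 0.01 Å too short, which counts as a hit.

B: Next the hydrogen. How does it sit between its two carbons?

A: The computed geometry puts C6-H6 at 1.31 Å. For this bond, the forecast of 1.35 Å for C6-H6 was 0.04 Å too long, which counts as a hit. On the two distances to H6: C4-H6 at the transition state, 1.44 Å, is longer than C6-H6, 1.31 Å.

B: What do the bond orders say about the breaking bonds?

A: The bond order of N3-C4 at the transition state, 0.39, is smaller than that of C6-H6, 0.47. In shares of the change, N3-C4 stands at 66% of its change in bond order at the transition state, and C6-H6 stands at 48% of its change in bond order.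

B: And the forming bond?

A: C4-H6 stands at 39% of its change in bond order. Set against the cleavage, at the transition state, N3-C4 is further along than C4-H6. The bond that stays in the isocyanic acid fragment shows a bond order of 1.50 for N3-C6 at the transition state.

B: Where does that place the transition state as a whole?

A: The three forming and breaking bonds have made 51% of their change in bond order on average. As to its position, the blind forecast that the transition state would be central holds: this is a central transition state.

B: Now the energies. What separates the two sides?

A: The calculation finds a reaction energy of 16.1 kcal/mol. For the way back there is a 67.7 kcal/mol reverse barrier above the separate products.

B: How high is the forward climb?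

A: The saddle point stands at a barrier of 83.8 kcal/mol above the reactant. The blind forecast of 77.0 kcal/mol for the barrier was 6.8 kcal/mol too low.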